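The bonds to be made and broken carry their labels in `OC[CH2:3][C@H:7]1C[O:8]1>>C1[O+:8]=[C-:7]1.OC[CH3:3]`: C3-H7, C7-H7 and C3-C7. A class here gathers steps in which the same bonds change; in this step a carbon-hydrogen bond forms, a carbon-carbon bond breaks, a carbon-hydrogen bond breaks and a carbon-oxygen single bond becomes a double bond; its fellow members are steps that start from one molecule, from two public data sets, recomputed here. The class takes in which changing bonds share an atom and leaves out all else in a structure; in size the members go up to 10 non-hydrogen atoms.

The reactant `OC[CH2:3][C@H:7]1C[O:8]1` is an epoxide, with a three-membered ring of C7, O8 and one unlabelled methylene carbon. C7 bears H7, its only hydrogen, and a side chain of two methylene carbons that ends in a hydroxyl group. C3 is the methylene carbon of that chain bonded to C7, and it carries two hydrogens. O8 carries no hydrogen and has C7 as one of its two neighbours.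

In this step H7 changes partner, from C7 to C3: C7-H7 breaks and C3-H7 forms. C3-C7 breaks, which parts the side chain from the ring, and C7-O8 rises to a double bond. One molecule gives two. At the saddle point, three of the four named atoms form a ring, and the fourth lies outside it.

New in `[C-:7]1=[O+:8]C1` is the double bond between C7 and O8 within the three-membered ring, with a formal positive charge on O8 and a formal negative charge on C7, which now bears neither hydrogen nor side chain. New in `[CH3:3]CO`, ethanol, is the third hydrogen on C3, now a methyl carbon.

Both barriers count from the minimum at the reactant end of the path, at B3LYP-D3(BJ)/def2-SVP, with geometries and harmonic frequencies of that level, as an ideal gas at 298.15 K and 1 atm; in this class one molecule passes through the saddle point. Three terms lead from the electronic barrier to the free energy of activation: zero-point energy, thermal enthalpy, and minus the temperature times the entropy, each as a change. In free energy the barrier of this step reads 83.9 kcal/mol, in electronic energy 88.5 kcal/mol: they differ by the correction, -4.6 kcal/mol. Taken alone the entropy term amounts to -0.5 kcal/mol; with one molecule, translation is kept and rotation nearly so, and what changes is vibration. -4.2 kcal/mol is the median correction over 199 of the class's steps, and -6.1 kcal/mol to -3.2 kcal/mol holds four in five of them; the step told here lies inside that range. An estimate for a further step of the class: its electronic barrier with 4.2 kcal/mol taken off, give or take 1.9 kcal/mol; at least four counted steps in five bear that out. Checked on this step itself: 84.3 kcal/mol from the rule, 83.9 kcal/mol from the calculation, a distance of 0.4 kcal/mol, inside the margin.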